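`CC(C)(C)/[CH:1]=[CH:3]/[CH2:2][SiH2:6]C`

The reactant carries a tert-butyl group on C1, which also holds one hydrogen and is joined by a double bond to C3. C3 bears one hydrogen and is bonded to the methylene carbon C2. C2 holds the silicon atom Si6, and Si6 carries two hydrogens and a methyl group. The step as drawn is `CC(C)(C)/[CH:1]=[CH:3]/[CH2:2][SiH2:6]C>>CC(C)(C)[C@@H:1]([SiH2:6]C)[CH:3]=[CH2:2]`.

As drawn, from left to right, this step is a 1,3-silyl shift of an allylsilane.

On the right of the arrow, Si6 is bonded to C1, and C2 is a methylene end of a double bond to C3. Si6-C2 breaks and Si6-C1 forms. C2-C3 rises to a double bond, and C3-C1 drops to a single bond. Si6 thus moves from one end of the chain C2, C3, C1 to the other. It keeps its two hydrogens and its methyl group, and the tert-butyl group stays on C1. On the right of the arrow, C1 carries four different substituents: the tert-butyl group, the silyl group, one hydrogen and C3.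

The account now turns to the path, from the reactant end toward the product end. The level here is B3LYP-D3(BJ)/def2-SVP in the gas phase and the kind of energy electronic energy, save where another is named; a barrier is measured from the minimum at the reactant end of the path. Bond orders are Wiberg bond orders in the IAO basis.

Look at Si6 and the two carbons C1 and C2. Once 1% of the stretch of the path in which the bonds change lies behind, the electronic energy at B3LYP-D3(BJ)/def2-SVP in the gas phase has come to 25.3 kcal/mol above the minimum at the reactant end of the path; Si6-C1 measures 2.79 Å (bond order 0.04), Si6-C2 measures 1.92 Å (0.81).

Where does the transition state lie on this stretch? The transition state comes at 50% of the stretch of the path in which the bonds change.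

How high does the transition state stand? The climb comes out as a 50.7 kcal/mol barrier above the minimum at the reactant end of the path, in electronic energy at B3LYP-D3(BJ)/def2-SVP in the gas phase. Beside it stands a 48.3 kcal/mol barrier above the minimum at the reactant end of the path, in electronic energy at ωB97M-V/def2-TZVP//B3LYP-D3(BJ)/def2-SVP in the gas phase.

What do Si6-C1 and Si6-C2 look like at the transition state? Once 50% of the stretch of the path in which the bonds change lies behind, the electronic energy at B3LYP-D3(BJ)/def2-SVP in the gas phase has come to 50.7 kcal/mol above the minimum at the reactant end of the path; Si6-C1 measures 2.33 Å (bond order 0.28), Si6-C2 measures 2.32 Å (0.27).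

Is the transition state early, central or late? Early or late is judged here by the bond orders: on average the two forming and breaking bonds have come 51% of their way at the transition state (early under 40%, late over 60%), which makes it central; the place on the way, in per cent of the stretch, is a second measure. The path has a single stage.

What do Si6-C1 and Si6-C2 look like once the transition state is passed? Once 76% of the stretch of the path in which the bonds change lies behind, the electronic energy at B3LYP-D3(BJ)/def2-SVP in the gas phase has come to 39.5 kcal/mol above the minimum at the reactant end of the path; Si6-C1 measures 2.10 Å (bond order 0.64), Si6-C2 measures 2.61 Å (0.08). From the point at 76% of that stretch the energy has 35.4 kcal/mol yet to fall to the minimum at the product end of the path. The calculation gives a 4.1 kcal/mol reaction energy between the minima at the two ends of the path, in electronic energy at B3LYP-D3(BJ)/def2-SVP in the gas phase.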